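`Clc1c[n:2][c:6]([N:7]=[N+:3]=[N-:8])s1>>Clc1c[n:2]2[n:8][n:3][n:7][c:6]2s1`

`COc1c[n:2][c:6]([N:7]=[N+:3]=[N-:8])s1>>COc1c[n:2]2[c:6](s1)[n:7][n:3][n:8]2`

The two reactions shown share their class: either one, taken from left to right as drawn, is an azide-tetrazole ring closure.

The single change between the two structures is one group: the chloro member has a chlorine atom where the methoxy member has a methoxy group, on the same carbon of the thiazole ring. In each member the left-hand side is a thiazole with an azide chain on C6, the ring carbon between N2 and the ring sulfur; the chain runs N7, N3, N8, with a formal plus charge on N3 and a formal minus charge on N8. The right-hand side is one molecule without formal charges, made of two fused five-membered rings: the thiazole and a ring of four nitrogens and one carbon. The new bond is N2-N8, which joins the end of the chain to the ring nitrogen and closes the new ring. No bond is gone outright. As drawn, C6-N7 rises to a double bond, and C6-N2 and N7-N3 each drop to a single bond. On each side the carbon bearing the group stands one ring atom away from the atoms whose bonds change: the sulfur lies between it and C6, and the ring carbon bearing hydrogen lies between it and N2.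

Reactants and products keep the structures optimised at B3LYP-D3(BJ)/def2-SVP, at whichever level their energy is computed; which member has the lower, that is the more negative, reaction energy is said only for differences above 1.0 kcal/mol; a reaction energy is, for both members, the difference between the reactant and the product, each at its lowest located minimum, left-hand side subtracted from right-hand side; neither the kind of energy nor the medium changes: each number is an electronic reaction energy in the gas phase.

The chloro member has a reaction energy of 7.2 kcal/mol at B3LYP-D3(BJ)/def2-SVP, the methoxy member one of 4.6 kcal/mol; the methoxy member's reaction energy is the lower of the two, by 2.6 kcal/mol.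

The chloro member's reaction energy at B3LYP-D3(BJ)/def2-TZVP amounts to 6.9 kcal/mol, the methoxy member's to 4.4 kcal/mol; the difference comes to 2.5 kcal/mol, and the lower value belongs to the methoxy member.

The difference, the methoxy member's reaction energy less the chloro member's, is what a formal exchange would cost or give: the methoxy member's reaction forwards together with the chloro member's backwards.

The chloro member's reaction energy shifts by -0.3 kcal/mol between B3LYP-D3(BJ)/def2-SVP and B3LYP-D3(BJ)/def2-TZVP; the methoxy member's shifts by -0.2 kcal/mol; that takes the difference from -2.6 kcal/mol to -2.5 kcal/mol: a change of 0.1 kcal/mol.

The count for this class covers 447 pairs built from 391 reactions: a reaction energy shifts by 0.1 kcal/mol in the median, a difference by 0.1 kcal/mol (sizes only); eight in ten differences change by 0.3 kcal/mol at most; for the 162 pairs that can be ranked at B3LYP-D3(BJ)/def2-SVP, the ranking at B3LYP-D3(BJ)/def2-TZVP is the same in 153, reversed in none and too close to call in 9; the pairs counted for the class include this pair.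

For a pair of the class that was not counted, carry the difference at B3LYP-D3(BJ)/def2-SVP over unchanged; eight times out of ten the difference at B3LYP-D3(BJ)/def2-TZVP lies within 0.3 kcal/mol of that; the ranking is kept in 153 of 162 ranked pairs; single reaction energies are shifted no more than differences in this class: 0.1 kcal/mol against 0.1 kcal/mol in the median; agreement between the two settings is counted; the accuracy of either level is a separate matter.

This pair: a change of 0.1 kcal/mol in the difference, within the 0.3 kcal/mol that covers eight pairs in ten; at B3LYP-D3(BJ)/def2-SVP as at B3LYP-D3(BJ)/def2-TZVP, the lower reaction energy belongs to the methoxy member.

How often such an estimate holds was counted on some computed cases of the class; for further cases it may hold less often.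

On the same geometries the more reliable ωB97M-V/def2-TZVP gives reaction energies of +0.1 kcal/mol for the chloro member and -2.6 kcal/mol for the methoxy member. Whether the step for the methoxy member is uphill or downhill therefore depends on the level.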